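Let us begin with what the forecaster could see, and what not. On the board it had the two drawn reactants, the drawn product, the list of bonds that change, and the question. It had no geometry, no energy and no charge from any calculation. We put the reaction up once in full: `C[N:1]=[O:8].N[CH:4]=[O:2]>>C[N:1]1[O:8][CH:4](N)[O:2]1`. To fix our names, partner A is `C[N:1]=[O:8]`, which bears N1 and O8, and partner B is `N[CH:4]=[O:2]`, which bears O2 and C4.

What can we all read from the drawing? N1-O2 forms and O8-C4 forms, and these two new bonds tie both molecules into a four-membered ring. That ring holds one nitrogen, two oxygens and one carbon. N1 carries a methyl group and C4 carries an amino group. N1-O8 drops to a single bond, and C4-O2 drops to a single bond as well.

Now the forecast. The forecaster reasoned that two double bonds joining in this way would meet a forbidden closure in its symmetric form. It expected the two new bonds to develop unevenly for that reason. The forecaster argued that N1 should be the electrophilic end of its double bond. It thought that O2 would be made nucleophilic by the neighbouring amino group. The forecaster reasoned that the same amino group should make C4 a poorer target for O8. From this it expected the nitrogen-oxygen contact to be the tighter of the two at the saddle point, and it expected the oxygen-carbon contact to be the wider one. On the barrier, the forecaster reasoned that the forbidden character, the small ring and the reluctance of the amide carbonyl should all add to the cost. On position, the forecaster assumed a product built from weak bonds, so the step would be roughly thermoneutral or energy-consuming. It concluded that the saddle point should lie toward the product side.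

We turn to the optimised saddle point, where the reacting atoms form a ring of four atoms, and we take the geometry bond by bond. For the bond between the nitroso nitrogen and the amide oxygen, the optimised structure has N1-O2 at 1.74 Å at the transition state. The forecast of 1.75 Å for N1-O2 is 0.01 Å longer than the calculated value and counts as a hit. As a reference for where this bond ends up, we note N1-O2 at 1.46 Å at the product end of the path. Across the ring, the calculation finds O8-C4 at 1.82 Å at the transition state. About this second distance, the forecast of 2.00 Å for O8-C4 is 0.18 Å longer than the calculated value. Its end point is O8-C4 at 1.44 Å at the product end of the path.

Lengths are one measure of progress, and bond orders are another. A word on terms: by bond order is meant the Wiberg bond order in the IAO basis, by charge the IAO charge, at B3LYP-D3(BJ)/def2-SVP. Counted that way, N1-O2 has covered 65% of the way to its product bond order at the transition state, and O8-C4 has covered 48% of the way to its product bond order. We also write down that the two forming bonds have made 57% of their change in bond order on average. Where along the path does that place the saddle point? The blind forecast that the transition state would be late does not hold: this is a central transition state.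

What remains on the board is the height of the climb. Our convention is this: energies are given in electronic energy at M06-2X/def2-TZVP//B3LYP-D3(BJ)/def2-SVP in the gas phase, unless something else is named, and a barrier is counted from the separated molecules. With two other functionals we have, for comparison, a barrier of 48.6 kcal/mol in electronic energy above the separated molecules at B3LYP-D3(BJ)/def2-SVP in the gas phase. Beside it stands a barrier of 49.7 kcal/mol in electronic energy above the separated molecules at ωB97M-V/def2-TZVP//B3LYP-D3(BJ)/def2-SVP in the gas phase. With the functional of our convention we arrive at a barrier of 51.5 kcal/mol in electronic energy above the separated molecules at M06-2X/def2-TZVP//B3LYP-D3(BJ)/def2-SVP in the gas phase. Set against that number, the blind forecast of 38.0 kcal/mol for the barrier in electronic energy above the separated molecules at M06-2X/def2-TZVP//B3LYP-D3(BJ)/def2-SVP in the gas phase lies 13.5 kcal/mol under the calculated value.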